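`CC(=O)[N-:1][N+:2](C)=[CH2:6].[CH2:5]=[CH2:3]`

What does this step do to its bonds, and how far is its barrier corrected?

With an acetyl group on N1 and a methyl group on N2, the reaction as drawn is `CC(=O)[N-:1][N+:2](C)=[CH2:6].[CH2:5]=[CH2:3]>>CC(=O)[N:1]1[N:2](C)[CH2:6][CH2:5][CH2:3]1`. The step drawn here, read from left to right, is a 1,3-dipolar cycloaddition of an azomethine imine to an alkene.

In `[CH2:6]=[N+:2](C)[N-:1]C(C)=O`, N1 bears a formal negative charge, N2 a formal positive charge, and C6 is a methylene carbon double-bonded to N2. Ethene, `[CH2:5]=[CH2:3]`, has the methylene carbons C5 and C3 joined by a double bond. Two bonds form: C6-C5 and N1-C3. C6-N2 drops to a single bond, and C5-C3 drops to a single bond. The product `CC(=O)[N:1]1[CH2:3][CH2:5][CH2:6][N:2]1C` holds a new five-membered ring. Its nitrogen atoms N1 and N2 are formally neutral, and C6, C5 and C3 are saturated methylene carbons.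

In this class two molecules meet at the saddle point; level, geometries and harmonic frequencies: B3LYP-D3(BJ)/def2-SVP, gas phase; both barriers count from the separated molecules. The zero-point energy is the vibrational energy left at absolute zero; the saddle point's share less the starting point's is added to the electronic barrier. For this step the calculation gives 5.7 kcal/mol in electronic energy and 7.6 kcal/mol with zero-point energy: its correction is +1.9 kcal/mol. 101 steps counted for the class: a median correction of +1.5 kcal/mol, four in five between +1.2 kcal/mol and +1.7 kcal/mol; this step's correction lies over that range. On a further step of the class add 1.5 kcal/mol to the electronic barrier and keep a margin of 0.3 kcal/mol: that held in at least four of five counted steps. On this step the rule predicts 7.2 kcal/mol, the calculation finds 7.6 kcal/mol, 0.4 kcal/mol away, outside the margin.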